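`c1(F)cc(ccc1)-c1[n:1][c:4](on1)[C@H:7]1CCC[CH2:3][N:5]1[C:2](=[O:8])[CH:6]1CCCC1`

The carbonyl carbon C2 carries the oxygen O8, the cyclopentyl ring through its ring carbon C6, and the nitrogen N5. That nitrogen is the ring nitrogen of a piperidine, bonded to the ring methylene C3 and to the ring methine C7. C7 bears an oxadiazole through C4, and the oxadiazole in turn carries a fluorophenyl group. `c1(F)cc(ccc1)-c1[n:1][c:4](on1)[C@H:7]1CCC[CH2:3][N:5]1[C:2](=[O:8])[CH:6]1CCCC1` The moving part is the bond C2-N5, which joins the acyl group to the piperidine. What happens here is a turn about the carbon-nitrogen bond in a tertiary amide. The start and the end of the step share one drawing. OrbMol v2 (a neural network potential) gave energies and geometries.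

The forecaster took the partial double bond C2-N5 as the seat of the barrier, which had to pay mainly for the lost donation from the N5 lone pair into the carbonyl. At the saddle the forecaster pictured the amide plane fully twisted and N5 pyramidal, with the axis stretched toward a plain single bond between carbon and an amine nitrogen. A simple dialkyl amide served as the reference, and the branched cyclopentyl ring and the substituted carbon C7 were judged to crowd the planar form, a strain that twisting partly relieved. The electron-poor oxadiazole on C7 was taken to make N5 a poorer donor already in the ground state, and both effects were thought to bring the barrier a little below the reference. In both rotamers the forecaster placed the oxadiazole axial on the piperidine chair, clear of the acyl plane, with the hydrogen on C7 lying near that plane. At the start that fairly acidic hydrogen pointed toward O8 and gained a weak attraction while the less hindered C3 faced the cyclopentyl ring, whereas at the end the congested C7 faced that ring and the attraction was gone. The end was accordingly expected to lie slightly above the start.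

The calculation follows the step through three points, called the outset, the top and the finish. The potential was built to copy ωB97M-V in def2-TZVPD. The geometry comes first, beginning with the ring atoms on N5. C7 and C3 trade places: C7 is on the side of O8 at the outset, C3 at the finish. At the outset the torsion O8-C2-N5-C3 is about 165°, at the top 67°, at the finish about -5°. The torsion O8-C2-N5-C7 moves from about 10° through -61° at the top to about -165°. At the top both groups on N5 lean toward O8, one on each face of the carbonyl plane. C2-N5 runs from 1.38 Å through 1.45 Å at the top to 1.38 Å. For the axis at the transition state the guess, 1.45 Å, equals what was computed. The angle sum at N5 goes from 356° at the outset to about 335° at the top and to 357° at the finish. C2-O8 passes from 1.22 Å through 1.20 Å at the top to 1.22 Å. Two further single bonds belong to the picture, on either side of the amide. A turn about C2-C6 comes with the motion. C7-C4 turns as well on the way. The dihedral angle N5-C7-C4-N1 passes from about -15° at the outset to 69° at the top and to about 0° at the finish.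

Barriers start from the starting minimum, as gas-phase electronic energy. The calculation locates a saddle point 17.6 kcal/mol above the start. The barrier is that of one initial conformer. The forecast of 15.0 kcal/mol for the barrier lay 2.6 kcal/mol too low. The same top carries a barrier of 15.5 kcal/mol for the way back. Only one of the two paths over the top was computed. The step ends 2.1 kcal/mol above its start. For the end minus the start the forecast came to 0.8 kcal/mol, 1.3 kcal/mol too low.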